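Student: How high is the barrier when the hydroxyl group moves across in `O=C(O)COC(=O)O`, and what does the transition state look like?

Let us begin with what a forecaster could see, and what not. It had the two drawn structures, `O=[C:3](OC[C:9](O)=[O:1])[OH:8]` and `O=[C:3]1OC[C:9](O)([OH:8])[O:1]1`, the bonds that change, and the method. It saw no energy, no length and no bond order from the calculation.

The structures themselves say this. C3 bears the hydroxyl oxygen O8. C9 is the carbon of the carboxylic acid group, and O1 is its doubly bonded oxygen. On the way to the product C3-O8 breaks, C9-O8 forms, C3-O1 forms, and C9-O1 drops to a single bond. At the transition state the reacting atoms C3, O8, C9 and O1 form a ring of four atoms.

From this the forecaster reasoned that a four-centre transfer of a hydroxyl group between two carbonyl carbons would be geometrically awkward and electronically unfavourable. It thought that the migrating oxygen would have to bridge two carbons at stretched distances. The forecaster judged the product to be uphill, since a carboxyl group would be given up for a carbon bearing three oxygens. An uphill step of this type should have a late transition state, and its barrier was expected to be high. Given that late character, the forecaster expected C3-O1 to be well on its way and shorter than a forming bond in a balanced transition state. The breaking bond C3-O8 was expected to be clearly stretched.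

Now to the calculation, starting with geometry. The saddle point has a single imaginary frequency of 582i cm-1, and the path has a single stage. The new bond from the carbonyl oxygen comes out as C3-O1 at 1.88 Å at the transition state, on the way to C3-O1 at 1.37 Å at the product end of the path. On this distance, the blind forecast of 1.75 Å for C3-O1 at the transition state was 0.13 Å too short, which counts as a hit.

The bond that lets the hydroxyl group go starts as C3-O8 at 1.35 Å at the reactant end of the path. The optimised saddle point has C3-O8 at 1.85 Å at the transition state. The forecast of 1.95 Å for C3-O8 was 0.10 Å too long, which counts as a hit. The third bond of the set is found as C9-O8 at 1.73 Å.

How far has each bond come? A word on terms is needed here: by bond order is meant the Wiberg bond order in the IAO basis, by charge the IAO charge, at B3LYP-D3(BJ)/def2-SVP. In these terms C3-O8 stands at 63% of its change in bond order at the transition state, and C3-O1 stands at 37% of its change in bond order. For the bond that receives the hydroxyl group, C9-O8 stands at 52% of its change in bond order. The carbonyl bond of the acid is found as C9-O1 with a bond order of 1.27. Over the set, on average the three forming and breaking bonds stand at 50% of their change in bond order, and the computed structure shows a synchronicity of 0.86 at the transition state. As to where the saddle point lies on the path, the blind forecast that the transition state would be late does not hold: this is a central transition state.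

That leaves the energies, and their convention comes with them: barriers are counted from the minimum at the reactant end of the path; unless something else is named they are given in electronic energy, in the gas phase, at ωB97M-V/def2-TZVP//B3LYP-D3(BJ)/def2-SVP. The two ends of the path are separated by a 6.5 kcal/mol reaction energy in electronic energy between the minima at the two ends of the path at ωB97M-V/def2-TZVP//B3LYP-D3(BJ)/def2-SVP in the gas phase. For the climb, one functional gives a barrier of 63.8 kcal/mol in electronic energy above the minimum at the reactant end of the path at B3LYP-D3(BJ)/def2-SVP in the gas phase. A second gives a barrier of 66.1 kcal/mol in electronic energy above the minimum at the reactant end of the path at M06-2X/def2-TZVP//B3LYP-D3(BJ)/def2-SVP in the gas phase. The third returns a barrier of 62.4 kcal/mol in electronic energy above the minimum at the reactant end of the path at ωB97M-V/def2-TZVP//B3LYP-D3(BJ)/def2-SVP in the gas phase. For your question about the height, the blind forecast of 42.0 kcal/mol for the barrier in electronic energy above the minimum at the reactant end of the path at ωB97M-V/def2-TZVP//B3LYP-D3(BJ)/def2-SVP in the gas phase was 20.4 kcal/mol too low.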